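`C/[N:4]=[C:5](\c1ccccc1F)[N:6]=[N+:9]=[N-:1]`

The imine nitrogen N4 carries a methyl group. Its neighbour C5 carries a phenyl ring with an ortho fluorine and also the azide chain, whose atoms N6, N9 and N1 run outward from C5. The step as drawn is `C/[N:4]=[C:5](\c1ccccc1F)[N:6]=[N+:9]=[N-:1]>>C[n:4]1[c:5](-c2ccccc2F)[n:6][n:9][n:1]1`. The step drawn here, read from left to right, is an azide-tetrazole ring closure. The N4-N1 bond forms. The ring of the product has five atoms, four of them nitrogen.

From these structures one would expect the lone pair of N4 to attack N1. The forecaster reasoned that the closure would need no prior isomerization about the imine. The azide would have to bend from its nearly linear form until N1 could reach N4. The forecaster expected the cost to come from that bending and from some lost conjugation between azide and imine. It reasoned that the lone pair of N4 would also meet filled orbitals on N1 before the new bond was established. The methyl group should make N4 slightly more nucleophilic. The fluorinated ring was thought to do little. The forecaster reasoned that the tetrazole would gain ring stabilization and a new bond in exchange for one pi bond of the azide and some chain conjugation. The forecaster expected a downhill reaction energy from that exchange.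

For the energies that now enter, unless something else is named, an energy here is an electronic energy at ωB97M-V/def2-TZVP on geometries from B3LYP-D3(BJ)/def2-SVP in the gas phase, and a barrier is counted from the reactant at its lowest located minimum. The calculation gives a barrier of 14.0 kcal/mol in electronic energy above the reactant at its lowest located minimum at ωB97M-V/def2-TZVP//B3LYP-D3(BJ)/def2-SVP in the gas phase. Set against that figure, the blind forecast of 17.0 kcal/mol for the barrier in electronic energy above the reactant at its lowest located minimum at ωB97M-V/def2-TZVP//B3LYP-D3(BJ)/def2-SVP in the gas phase came out 3.0 kcal/mol too high. With zero-point energy, the same saddle point carries a barrier of 13.6 kcal/mol in electronic energy with zero-point energy above the reactant at its lowest located minimum at ωB97M-V/def2-TZVP//B3LYP-D3(BJ)/def2-SVP in the gas phase. Going from electronic energy to electronic energy with zero-point energy at B3LYP-D3(BJ)/def2-SVP in the gas phase moves the barrier, counted from the reactant at its lowest located minimum, by 0.4 kcal/mol, which counts as about the same. In enthalpy, the climb comes to a barrier of 13.1 kcal/mol in enthalpy above the reactant at its lowest located minimum at ωB97M-V/def2-TZVP//B3LYP-D3(BJ)/def2-SVP in the gas phase.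

The free energy of activation is the difference in free energy between the transition state and the reactant, the quantity that enters the rate constant. The harmonic treatment yields a barrier of 14.4 kcal/mol in free energy (harmonic, 1 atm) above the reactant at its lowest located minimum at ωB97M-V/def2-TZVP//B3LYP-D3(BJ)/def2-SVP in the gas phase. Going from electronic energy to free energy (harmonic, 1 atm) at B3LYP-D3(BJ)/def2-SVP in the gas phase moves the barrier, counted from the reactant at its lowest located minimum, by 0.3 kcal/mol, which counts as about the same. The low-mode treatment yields a barrier of 14.2 kcal/mol in free energy (low modes after Grimme, 1 atm) above the reactant at its lowest located minimum at ωB97M-V/def2-TZVP//B3LYP-D3(BJ)/def2-SVP in the gas phase. In the other standard state, the two treatments yield a barrier of 14.4 kcal/mol in free energy (harmonic, 1 M) above the reactant at its lowest located minimum at ωB97M-V/def2-TZVP//B3LYP-D3(BJ)/def2-SVP in the gas phase and a barrier of 14.2 kcal/mol in free energy (low modes after Grimme, 1 M) above the reactant at its lowest located minimum at ωB97M-V/def2-TZVP//B3LYP-D3(BJ)/def2-SVP in the gas phase.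

A second starting point is the end of the path itself, and there the step has a barrier of 14.0 kcal/mol in electronic energy above the minimum at the reactant end of the path at ωB97M-V/def2-TZVP//B3LYP-D3(BJ)/def2-SVP in the gas phase.

The closure leads on to the tetrazole. The path has a reaction energy in electronic energy between the minima at the two ends of the path at ωB97M-V/def2-TZVP//B3LYP-D3(BJ)/def2-SVP in the gas phase that comes to -23.6 kcal/mol. The same path has a reaction energy in electronic energy between the minima at the two ends of the path at B3LYP-D3(BJ)/def2-SVP in the gas phase that comes to -18.0 kcal/mol. The step has a reaction energy in electronic energy between the separate, relaxed molecules of the two sides at ωB97M-V/def2-TZVP//B3LYP-D3(BJ)/def2-SVP in the gas phase that comes to -23.5 kcal/mol. The blind forecast of -14.0 kcal/mol for the reaction energy in electronic energy between the separate, relaxed molecules of the two sides at ωB97M-V/def2-TZVP//B3LYP-D3(BJ)/def2-SVP in the gas phase came out 9.5 kcal/mol too high.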